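`COC[N:6]=[N+:7]=[N-:2].C[C:3]#[C:5]Br`

Begin with the ring of five reacting atoms at the saddle point: N6, N7 and N2 of the azide, with C5 and C3 of the alkyne, in this reaction: `COC[N:6]=[N+:7]=[N-:2].C[C:3]#[C:5]Br>>COC[n:6]1[n:7][n:2][c:5](Br)[c:3]1C`. As drawn, from left to right, this step is a 1,3-dipolar cycloaddition of an azide to an alkyne. What does each molecule bring to that ring? The azide `COC[N:6]=[N+:7]=[N-:2]` is a chain of three nitrogens. You find a methoxymethyl group on N6, the formal positive charge on N7 and the formal negative charge on the end atom N2, and N6-N7 and N7-N2 are both drawn as double bonds. The alkyne `C[C:3]#[C:5]Br` has the triple bond C3-C5, with a methyl group on C3 and bromine on C5. Which atoms meet? Two bonds form: N6-C3 and N2-C5. And what is new in the product `COC[n:6]1[n:7][n:2][c:5](Br)[c:3]1C`? You now have a five-membered ring of three nitrogens and two carbons, where C3 bears N6 beside its methyl group and C5 bears N2 beside its bromine. In this class two molecules meet at the saddle point; level, geometries and harmonic frequencies: B3LYP-D3(BJ)/def2-SVP, gas phase; both barriers count from the separated molecules. The energy that vibrations keep at absolute zero, the zero-point energy, differs between starting point and saddle point: that difference is added to the electronic barrier. This step has an electronic barrier of 15.8 kcal/mol; with zero-point energy it stands at 16.6 kcal/mol: a correction of +0.8 kcal/mol. Counted over 177 of the class's steps, the correction has a median of +0.7 kcal/mol; the middle four fifths reach from +0.5 kcal/mol to +0.9 kcal/mol; the step told here lies inside that range. Adding 0.7 kcal/mol to the electronic barrier of each of these steps gave the one with zero-point energy to within 0.2 kcal/mol in at least four cases in five: the margin to keep. Here: 16.5 kcal/mol by the sum, 16.6 kcal/mol by the calculation: 0.1 kcal/mol apart, inside the margin.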